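Look at what sits on the reacting atoms in `C[Si](C)(C)[C:3](/[CH:1]=[CH:9]\[CH:2]=[CH:5]\C)=[C:8]=O>>C[Si](C)(C)[C:3]1=[CH:1][CH:9]=[CH:2][C@H:5](C)[C:8]1=O`: C3 carries a trimethylsilyl group, C5 carries a methyl group and one hydrogen, and C8 carries a doubly bonded oxygen. The step drawn here, read from left to right, is a six-electron ring closure of a dienylketene to a cyclohexa-2,4-dienone.

What do you have on the left? You have an open chain that ends in a ketene. C8 is the ketene carbon that bears the oxygen, and its second double bond goes to C3. From C3 the chain runs through C1, C9 and C2 to C5, with one double bond between C1 and C9 and another between C2 and C5. Each of C1, C9 and C2 bears one hydrogen. The double bond between C1 and C9 is drawn cis, with C3 and C2 on the same side of it. At the other double bond, the methyl group stands trans to C9.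

Which bonds change? One bond is new: C8-C5 forms and joins the two ends of the chain. C8-C3 drops to a single bond, C1-C9 drops to a single bond, and C2-C5 drops to a single bond. C3-C1 rises to a double bond, and C9-C2 rises to a double bond. Does anything leave? No bond breaks, and every group stays on its atom.

What stands on the right? A six-membered ring of carbon atoms. In it C8 is a ketone carbon, C3 holds the trimethylsilyl group on a ring double bond, and C5 is a stereocentre bearing the methyl group and one hydrogen.

The geometries come from B3LYP-D3(BJ)/def2-SVP; the barriers, electronic energies in the gas phase, count from the reactant at its lowest located minimum. -2.8 kcal/mol: by so much this step's barrier moves from B3LYP/def2-SVP, 14.7 kcal/mol, to B3LYP-D3(BJ)/def2-SVP, 11.9 kcal/mol. In its class, 83 steps computed alike, the same change comes to -1.9 kcal/mol in the median and to between -3.6 kcal/mol and -1.0 kcal/mol in eight of ten: this step lies inside that span. The barrier at B3LYP/def2-SVP with the class's median added came within 1.7 kcal/mol of the barrier at B3LYP-D3(BJ)/def2-SVP in eight of ten or more of these steps: allow for as much on a next step of the class. For this step too the sum came within the allowance: 12.8 kcal/mol, 0.9 kcal/mol from its barrier at B3LYP-D3(BJ)/def2-SVP; with nothing added the two barriers lie 2.8 kcal/mol apart; this step is itself among the 83 steps counted.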